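`O=[C:5]([NH2:2])[CH2:7][C@@H:3]1[O:8][CH2:1]1`

The ring in which the bonds change has six members at the saddle point: N2, C1, O8, C3, C7 and C5. Its origin can be read from the reactant, `O=[C:5]([NH2:2])[CH2:7][C@@H:3]1[O:8][CH2:1]1`. The amide carbon C5 carries the amino nitrogen N2 and the methylene carbon C7, C7 is attached to the epoxide carbon C3, and C3 shares the ring oxygen O8 with the terminal epoxide carbon C1. The only contact absent from the reactant is the one between N2 and C1.

The whole reaction is `O=[C:5]([NH2:2])[CH2:7][C@@H:3]1[O:8][CH2:1]1>>O=[C:5]=[CH2:7].[O:8]=[CH:3][CH2:1][NH2:2]`. Four bonds change as drawn. N2-C1 forms. C1-O8 breaks, which opens the epoxide. C7-C3 breaks, and N2-C5 breaks. The atoms fall into two fragments: C5 and C7 leave as `[CH2:7]=[C:5]=O`, while N2, C1, C3 and O8 make up `[NH2:2][CH2:1][CH:3]=[O:8]`. In these products C3-O8 rises to a double bond, giving the aldehyde, and C5-C7 rises to a double bond, giving the ketene.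

The saddle point and the minima on both sides of it were optimised at B3LYP-D3(BJ)/def2-SVP, and the two other levels considered are single points on those geometries. Two questions are open for this case. How high is the barrier for a step that rearranges six bonds within one ring? How much does that number move when the level is changed?

The convention comes before any energy: the level is B3LYP-D3(BJ)/def2-SVP in the gas phase and the energies are given in electronic energy, unless something else is named; a barrier is counted from the minimum at the reactant end of the path. As for the height of the saddle point, on the geometries optimised at B3LYP-D3(BJ)/def2-SVP, the saddle point's and those of the minima on both sides, the barrier in electronic energy above the minimum at the reactant end of the path in the gas phase comes to 62.2 kcal/mol at M06-2X/def2-TZVP, 58.3 kcal/mol at ωB97M-V/def2-TZVP and 55.1 kcal/mol at B3LYP-D3(BJ)/def2-SVP.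

The reaction energies can be taken in the same order of levels. The calculation gives a reaction energy of 23.6 kcal/mol in electronic energy between the minima at the two ends of the path at M06-2X/def2-TZVP//B3LYP-D3(BJ)/def2-SVP in the gas phase. Next comes a reaction energy of 21.5 kcal/mol in electronic energy between the minima at the two ends of the path at ωB97M-V/def2-TZVP//B3LYP-D3(BJ)/def2-SVP in the gas phase. The third value the calculation gives is a reaction energy of 20.3 kcal/mol in electronic energy between the minima at the two ends of the path at B3LYP-D3(BJ)/def2-SVP in the gas phase.

What remains is how the number moves with the method, a matter that concerns this one case only. According to the calculation, going from B3LYP-D3(BJ)/def2-SVP to M06-2X/def2-TZVP//B3LYP-D3(BJ)/def2-SVP, in electronic energy in the gas phase, raises the barrier, counted from the minimum at the reactant end of the path, by 7.1 kcal/mol. For the other functional, going from B3LYP-D3(BJ)/def2-SVP to ωB97M-V/def2-TZVP//B3LYP-D3(BJ)/def2-SVP, in electronic energy in the gas phase, raises the barrier, counted from the minimum at the reactant end of the path, by 3.1 kcal/mol.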